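`CC(C)/[CH:6]=[S+:4]/[O-:1].Fc1cc(F)cc([C:2]#[CH:7])c1`

Two bonds have to be made, C6-C2 and O1-C7, and none has to be broken outright, in the reaction `CC(C)/[CH:6]=[S+:4]/[O-:1].Fc1cc(F)cc([C:2]#[CH:7])c1>>CC(C)[C@H:6]1[S:4][O:1][CH:7]=[C:2]1c1cc(F)cc(F)c1`. As drawn, from left to right, this step is a 1,3-dipolar cycloaddition of a sulfine (a thiocarbonyl oxide) to an alkyne. The sulfine on the left is a chain that runs from O1 through S4 to C6. S4 carries the formal positive charge, O1 carries the formal negative charge, and C6-S4 is drawn as a double bond. C6 bears one hydrogen and an isopropyl group, and the carbon next to C6 is therefore a branched one, with two methyl groups and a hydrogen on it. Neither S4 nor O1 bears any further group. The molecule on the right is a terminal alkyne: C2 and C7 are joined by a triple bond, C7 bears one hydrogen, and C2 bears a phenyl ring. That ring carries two fluorine atoms, both meta to the ring carbon bound to C2, and no other group.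

The labels fix which end meets which. C6, the carbon with the isopropyl group, forms its new bond to C2, the carbon with the aryl ring. O1 forms its new bond to C7, the carbon with the hydrogen. The drawn product is thus a neutral ring of five atoms, running C6, S4, O1, C7, C2 and back to C6. In that ring C6-S4 drops to a single bond, and C2-C7, a triple bond in the alkyne, is drawn as a double bond. S4-O1 is drawn as a single bond on both sides of the arrow. The formal charges on S4 and O1 appear in the sulfine and are absent from the product. The isopropyl group stays on C6, which now has four different neighbours and is drawn with one defined configuration. The aryl ring stays on C2, and C7 keeps its hydrogen, with O1 as its new neighbour. S4 ends with two neighbours, C6 and O1. Both forming bonds belong to one step, and at the transition state the reacting atoms C6, S4, O1, C7 and C2 form a ring of five atoms.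

Counted from the complex of the two partners, the energies are electronic, at B3LYP-D3(BJ)/def2-SVP in the gas phase; how far a bond has come is measured by the share made of its change in Wiberg bond order from end to end of the path. The step has a barrier of 17.3 kcal/mol and a reaction energy of -58.5 kcal/mol. The saddle point has C6-C2 at 2.40 Å (bond order 0.26) and O1-C7 at 1.93 Å (bond order 0.41). On the mean the two forming bonds have come 31% of their way at the saddle point; the 405 steps of its class computed alike show a median of 30%, eight of ten between 28% and 31%: this step lies at the upper edge of that span, within a point of its end. Of these steps the half with a reaction energy of -57.5 kcal/mol or under has its saddle points at a median of 29%, the other half at 30%: within a point of each other: in this class the two halves do not part; this step is of the more downhill half. Three classes, computed alike and ordered by their median reaction energies, each with that median and, behind it, the median of how far the bonds have come at its saddle points: this step's class, 405 steps: -57.5 kcal/mol, 30%; a [2+2] cycloaddition of two ketenes to a 4-alkylidene beta-lactone (the diketene type), 251 steps: -30.8 kcal/mol, 33%; a Nazarov cyclisation, 34 steps: -2.8 kcal/mol, 45%. Eight of ten or more of the steps of this step's class keep within 2 points of its median; allow for as much on a next step of the class. Oxidised sulfur needs a larger basis than def2-SVP. With the geometries unchanged, a better level, ωB97M-V/def2-TZVP, gives this step a barrier of 25.9 kcal/mol and a reaction energy of -47.8 kcal/mol. At ωB97M-V/def2-TZVP the median reaction energy for this step's class would be about -50 kcal/mol in place of -57.5 kcal/mol.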